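`CC(C)C[C:2]([O:7][CH2:8][C:3]#[CH:6])=[CH2:1]`

The bond C1-C6 forms and the bond O7-C8 breaks, and you read both off this reaction as drawn: `CC(C)C[C:2]([O:7][CH2:8][C:3]#[CH:6])=[CH2:1]>>CC(C)C[C:2](=[O:7])[CH2:1][CH:6]=[C:3]=[CH2:8]`. As drawn, from left to right, this step is a propargyl Claisen-type [3,3]-sigmatropic rearrangement to an allene.

Now look at the reactant, `[CH:6]#[C:3][CH2:8][O:7][C:2](=[CH2:1])CC(C)C`. What is it? It is an ether, and O7 joins two different carbon chains. On one side stands C2, doubly bonded to the methylene end C1; C2 also bears an isobutyl group. On the other side stands the methylene carbon C8, joined to C3, and C3 is triply bonded to the terminal carbon C6.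

Which atoms lie between the two ends that meet? Walk along the chain and you pass C1, C2, O7, C8, C3 and C6. At the saddle point these reacting atoms form a ring of six atoms.

What becomes of the other four bonds? C2-O7 rises to a double bond. C1-C2 drops to a single bond. C8-C3 rises to a double bond. C3-C6 drops to a double bond. Now count the hydrogens on the reacting carbons: C1 and C8 carry two each, C6 carries one, and C2 and C3 carry none. None of these hydrogens changes its carbon.

What is new in the product, `[CH2:8]=[C:3]=[CH:6][CH2:1][C:2](=[O:7])CC(C)C`? It has a ketone at C2, which keeps its isobutyl group, and an allene running through C6, C3 and C8, tied to the ketone through the methylene carbon C1 by the new bond C1-C6.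

Barriers from the reactant at its lowest located minimum, in electronic energy, in the gas phase, on geometries optimised at B3LYP-D3(BJ)/def2-SVP. -1.1 kcal/mol: by so much this step's barrier moves from M06-2X/def2-TZVP, 32.6 kcal/mol, to ωB97M-V/def2-TZVP, 31.5 kcal/mol. For that change the class's median is -1.3 kcal/mol over 177 steps computed alike; eight of ten lie between -1.8 kcal/mol and -0.9 kcal/mol; this step lies inside that span. A next step of this class computed alike: its barrier at M06-2X/def2-TZVP plus the class's median, give or take 0.5 kcal/mol, is what to expect at ωB97M-V/def2-TZVP: it held in eight of ten or more of these steps. On this step itself 32.6 kcal/mol with the median added gives 31.3 kcal/mol, 0.2 kcal/mol from the 31.5 kcal/mol at ωB97M-V/def2-TZVP: within that allowance; without the median added the miss is 1.1 kcal/mol; this step is one of the 177 steps counted.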